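`O=C1[C:6](=O)[O:3][CH:5]1[NH2:1]`

The bonds to make and break run among N1, C5, C6 and O3 in `O=C1[C:6](=O)[O:3][CH:5]1[NH2:1]>>O=C([C:6](=O)[NH2:1])[CH:5]=[O:3]`. A class here gathers steps in which the same bonds change; in this step a carbon-nitrogen bond forms, a carbon-nitrogen bond breaks, a carbon-oxygen bond breaks and a carbon-oxygen single bond becomes a double bond; its fellow members are steps that start from one molecule, from two public data sets, recomputed here. The sorting looks at the changing bonds and at which of them share an atom, at nothing beyond in the molecule; the members hold up to 10 non-hydrogen atoms.

C6-N1 has to form, C6-O3 and C5-N1 have to break, and C5-O3 rises to a double bond. The reactant is a four-membered ring of C5, O3, C6 and an unlabelled ketone carbon: a lactone with a second carbonyl group right beside the lactone carbonyl. C5 is the saturated ring carbon and bears one hydrogen, the amino group through N1, the ring oxygen O3 and the ketone carbon. C6 is the lactone carbonyl carbon, bonded to its own exocyclic oxygen, to O3 and to the ketone carbon. N1 carries two hydrogens and is linked to C6 through C5 and O3 on one side of the ring, and through C5 and the ketone carbon on the other. At the saddle point N1, C5, O3 and C6 form a ring of four atoms. The product is an open chain with an amide at one end, N1 now on C6, and an aldehyde at the other, O3 now doubly bonded to C5.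

Electronic energies in the gas phase, barriers from the minimum at the reactant end of the path; both levels on geometries from B3LYP-D3(BJ)/def2-SVP. +2.8 kcal/mol: by so much this step's barrier moves from B3LYP-D3(BJ)/def2-SVP, 45.9 kcal/mol, to ωB97M-V/def2-TZVP, 48.7 kcal/mol. Eight of ten of the 128 steps of its class computed alike show a move between -1.4 kcal/mol and +4.9 kcal/mol, with a median of +1.0 kcal/mol: this step lies inside that span. A median move of +1.0 kcal/mol is less than the scatter around it: the allowance counts for more than the median; for a next step computed alike expect the barrier at ωB97M-V/def2-TZVP within 3.9 kcal/mol of its barrier at B3LYP-D3(BJ)/def2-SVP plus the class's median: of the steps counted, eight of ten or more bear that out. This step itself: 45.9 kcal/mol at B3LYP-D3(BJ)/def2-SVP against 48.7 kcal/mol at ωB97M-V/def2-TZVP, 2.8 kcal/mol apart; with the median added 46.9 kcal/mol, 1.8 kcal/mol apart: within the allowance. This step is itself among the 128 steps counted.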